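`NC(=O)[CH:4](N)[CH2:1][CH:7]=O`

C4 carries an amino group, a carboxamide group and the hydrogen H4. Its neighbour C1 is a methylene carbon, and C1 bears the formyl group through C7. The reaction as drawn is `NC(=O)[CH:4](N)[CH2:1][CH:7]=O>>NC(=O)[C:4](N)([CH:7]=O)[CH3:1]`. Reading the two sides against each other, C4-H4 breaks and C1-C7 breaks, while C1-H4 forms and C4-C7 forms. The formyl group thus ends on C4 beside the amino and carboxamide groups, and C1 ends as a methyl group.

What should this exchange cost, and how should it run? From the structures, the formyl group and H4 would pass each other across the bond between C1 and C4. The forecaster reasoned that both groups would need to bond to both carbons at once in a four-centre array. The forecaster argued that such an array should break considerable bonding in one act. H4 was expected to move first as the lighter partner. The forecaster reasoned that the C4-H4 bond would lengthen and leave C4 deficient in electrons. C7 should then fill that deficiency, and C4-C7 should form before C1-C7 would break. Hydrogen first and formyl second would make one transition state with two recognizable stages. The forecaster expected a roughly thermoneutral reaction, so it judged that the transition state would lie central.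

The calculation now takes over. Energies are given in electronic energy at B3LYP-D3(BJ)/def2-SVP in the gas phase, unless something else is named, and a barrier is counted from the minimum at the reactant end of the path. Bond orders are Wiberg bond orders in the IAO basis.

Where do C4 and C7 stand near the start of the stretch in which the bonds change? 3% into the stretch of the path in which the bonds change, the electronic energy at B3LYP-D3(BJ)/def2-SVP in the gas phase stands at 44.1 kcal/mol above the minimum at the reactant end of the path; C1-H4 is 1.95 Å long (bond order 0.02), C4-C7 is 1.96 Å long (0.22), C4-H4 is 1.11 Å long (0.85), C1-C7 is 1.44 Å long (1.08).

Where does the transition state lie? The transition state comes at 37% of the stretch of the path in which the bonds change. The blind forecast that the transition state would be central holds: judged by how far the bond changes have come at the transition state, 41% on average (under 40% early, over 60% late), the transition state is central; the per cent of the stretch says where it lies on the way, which is another measure.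

How high does that transition state stand? The calculation gives a barrier of 75.5 kcal/mol in electronic energy above the minimum at the reactant end of the path at ωB97M-V/def2-TZVP//B3LYP-D3(BJ)/def2-SVP in the gas phase. Right beside it, the computed path has a barrier of 75.2 kcal/mol in electronic energy above the minimum at the reactant end of the path at B3LYP-D3(BJ)/def2-SVP in the gas phase. The blind forecast of 62.0 kcal/mol for the barrier in electronic energy above the minimum at the reactant end of the path at B3LYP-D3(BJ)/def2-SVP in the gas phase was 13.2 kcal/mol too low.

Do C4-C7 and C1-C7 change together or one after the other? The blind forecast that C4-C7 would change before C1-C7 along the path holds: along the path C1-C7 lags behind C4-C7. For these two bonds, C4-C7 is half changed at 24% of the stretch of the path in which the bonds change, and C1-C7 is half changed at 82% of that stretch.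

Now to H4. C4-H4 is half changed at 38% of that stretch, and C1-H4 is half changed at 41% of that stretch. The blind forecast that H4 would move first does not hold: C4-C7 is half changed before either bond to H4. Along the path C4-H4 changes before C1-C7.

Next, the shape of the path. The blind forecast that the path would run in two stages does not hold: the path runs in one stage.

Attention then turns to C1-C7 and C4-H4 at one more point. 74% into the stretch of the path in which the bonds change, the electronic energy at B3LYP-D3(BJ)/def2-SVP in the gas phase stands at 46.5 kcal/mol above the minimum at the reactant end of the path; C1-H4 is 1.10 Å long (bond order 0.91), C4-C7 is 1.49 Å long (1.00), C4-H4 is 2.01 Å long (0.02), C1-C7 is 1.71 Å long (0.59). In the calculation, the point at 74% of that stretch is not the path's end: its energy stands 51.5 kcal/mol above the minimum at the product end of the path. The step has a reaction energy of -5.0 kcal/mol in electronic energy between the minima at the two ends of the path at B3LYP-D3(BJ)/def2-SVP in the gas phase. At this level and between these minima, the step is more downhill than the roughly thermoneutral reaction that the forecaster expected.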